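Which groups sit on the reacting atoms? The reaction as drawn is `COc1cccc([C:4]2=[CH:7][CH2:5][C:6](=O)[O:1][C@H:8]2C)c1>>COc1cccc(/[C:4]([CH:7]=[CH2:5])=[CH:8]\C)c1.O=[C:6]=[O:1]`.

As drawn, from left to right, this step is a retro-hetero-Diels-Alder loss of carbon dioxide from a 3,6-dihydro-2-pyranone to a diene.

The reactant is a cyclic ester with a six-membered ring, which runs C4, C7, C5, C6, O1, C8 and back to C4. C4 carries the aryl group, a phenyl ring with a methoxy group at the meta position, and a double bond joins C4 to C7. C7 bears one hydrogen. C5 is a methylene group between C7 and the carbonyl carbon C6. C6 holds the ring oxygen O1 and an exocyclic carbonyl oxygen. C8 is the stereocentre of the molecule: it bears one hydrogen and a methyl group, and it links O1 to C4.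

Which bonds of the ring are lost? Two single bonds break, C5-C6 and C8-O1. They share no atom, and O1-C6 lies between them. With both gone, the ring is cut into two fragments: C6 with its two oxygens, and the four-carbon chain C5, C7, C4, C8.

What happens to the bonds that remain? C5-C7 rises to a double bond, and so does C4-C8. O1-C6 also rises to a double bond. C7-C4 drops to a single bond.

What is new in the products? The diene `[CH2:5]=[CH:7]/[C:4](=[CH:8]/C)c1cccc(OC)c1` is open-chained, with C5 as its terminal methylene group. C4 still bears the aryl group and is now an inner carbon of the diene. C8 bears its hydrogen and methyl group and is a stereocentre no longer. The second product, `O=[C:6]=[O:1]`, has C6 doubly bonded to both of its oxygens.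

Counted from the reactant at its lowest located minimum; in this class one molecule passes through the saddle point; all at B3LYP-D3(BJ)/def2-SVP, geometries and harmonic frequencies too, as an ideal gas at 298.15 K and 1 atm. From electronic to Gibbs free energy a barrier adds three changes: zero-point energy, thermal enthalpy, and entropy times minus the temperature. A correction of -2.6 kcal/mol leads from 37.2 kcal/mol in electronic energy to 34.6 kcal/mol in free energy. By itself the entropy term is -0.2 kcal/mol: on one molecule's way to the saddle point, translation and nearly all rotation stay as they were. 491 reactions of the class are counted: their median correction is -2.2 kcal/mol, and four of five run from -2.9 kcal/mol to -1.4 kcal/mol; here it lies inside that range. For a further reaction of the class: its electronic barrier less 2.2 kcal/mol, margin 0.8 kcal/mol: enough in at least four of five counted reactions. Here: 37.2 kcal/mol less 2.2 kcal/mol leaves 35.0 kcal/mol, against 34.6 kcal/mol computed: 0.4 kcal/mol apart, inside the margin.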